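Which bonds change in the step `N#CC[N+:8](=[CH2:2])[CH-:10]/[CH:9]=[CH:1]\[CH3:4]>>N#CC[N:8]([CH3:2])/[CH:10]=[CH:9]\[CH:1]=[CH2:4]`, and what does the calculation give for it? In the reactant `[CH2:2]=[N+:8]([CH-:10]/[CH:9]=[CH:1]\[CH3:4])CC#N`, N8 bears a formal plus charge and three carbon groups: the methylene C2, joined to it by a double bond; C10, a carbon with one hydrogen and a formal minus charge; and a methylene that carries the cyano group. C10 is bonded to C9, C9 is double-bonded to C1, and C1 carries the methyl group C4, which holds H4. As drawn, from left to right, this step is a [1,6] shift of hydrogen from a methyl group, cis to the dipole on the far carbon of the vinyl group, to the methylene end of a vinyl azomethine ylide, giving an N-methyl-1-aminodiene. The product `[CH2:4]=[CH:1]/[CH:9]=[CH:10]\[N:8]([CH3:2])CC#N` is a neutral molecule, with no formal charge on N8 or C10. H4-C2 forms and H4-C4 breaks: H4 passes from C4 to C2. C2 is a methyl group on N8 in the product, and N8-C2 drops to a single bond. C4, with two hydrogens, is the terminal methylene of the diene. C4-C1 rises to a double bond, C1-C9 drops to a single bond, and C9-C10 rises to a double bond. A reaction energy is the difference between the reactant and the product, each at its lowest located minimum; the energies are electronic, in the gas phase; one set of geometries, optimised at B3LYP-D3(BJ)/def2-SVP, serves both levels. This step's reaction energy reads -25.2 kcal/mol at B3LYP-D3(BJ)/def2-SVP and -29.5 kcal/mol at ωB97M-V/def2-TZVP; the shift is -4.3 kcal/mol. Within the class, over 127 counted steps, the same change of level shifts the reaction energy by -4.5 kcal/mol in the median, by -5.7 kcal/mol to -3.3 kcal/mol in eight of ten; this step, one of those counted, lies inside that span. On a further step of the class, the estimate of the reaction energy at ωB97M-V/def2-TZVP is the value at B3LYP-D3(BJ)/def2-SVP less 4.5 kcal/mol, with a margin of 1.2 kcal/mol, that span's farthest reach from its median; such a margin covers the move from one level to the other and says nothing of the error left at the second. Worked on this step, -25.2 kcal/mol less 4.5 kcal/mol makes -29.7 kcal/mol; at ωB97M-V/def2-TZVP the calculation gives -29.5 kcal/mol; the difference, 0.2 kcal/mol, is inside the margin; without the median shift the two values lie 4.3 kcal/mol apart.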